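`F/[CH:7]=[CH:8]/[CH:5]=[CH2:1].CO/[CH:6]=[CH:2]/C#N>>CO[C@@H:6]1[CH2:1][CH:5]=[CH:8][C@@H:7](F)[C@H:2]1C#N`

`C/[CH:7]=[CH:8]/[CH:5]=[CH2:1].CO/[CH:6]=[CH:2]/C#N>>CO[C@H:6]1[CH2:1][CH:5]=[CH:8][C@H:7](C)[C@@H:2]1C#N`

Each of the two reactions drawn here, read from left to right, is a Diels-Alder reaction.

One group separates the two structures: the fluoro member has a fluorine atom on C7, and the methyl member has a methyl group on the same carbon. Everything else in the drawings is shared. Each diene is a chain of four carbons, C1, C5, C8 and C7, drawn with double bonds at C1-C5 and C8-C7; C1 is an unsubstituted methylene end, and C7 is the substituted end. The partner in both members is the same alkene, with a methoxy group on C6 and a cyano group on C2. In both members the C1-C6 bond forms, the C7-C2 bond forms, and no bond breaks. C6-C2 drops to a single bond, C1-C5 and C8-C7 each drop to a single bond, and C5-C8 rises to a double bond. The changed group sits on an atom that gains a bond: C7 is the carbon that joins C2, the cyano-bearing carbon. Each product is a cyclohexene whose ring runs C1, C5, C8, C7, C2, C6, with its double bond at C5-C8. The ring carries the methoxy group on C6, the cyano group on C2, and the fluorine atom or the methyl group on C7.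

Two barriers that lie 1.0 kcal/mol or less apart count as too close to call; all barriers here come from one level, B3LYP-D3(BJ)/def2-SVP, in the gas phase; the geometries come from B3LYP-D3(BJ)/def2-SVP for both kinds of energy, the harmonic frequencies from the same level; the zero of both barriers is the separated molecules; 298.15 K and 1 atm, ideal gas, are the conditions of the free energies; the free energy, unlike the electronic energy, counts that two separate molecules give up free motion to reach one saddle point. The members are compared by their endo transition states, and the exo ones are left out.

In electronic energy, the fluoro member has a barrier of 18.8 kcal/mol and the methyl member one of 20.4 kcal/mol: the fluoro member has the lower barrier, by 1.6 kcal/mol.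

In free energy the calculation gives 32.8 kcal/mol for the fluoro member and 35.1 kcal/mol for the methyl member; between the two lies a gap of 2.3 kcal/mol, the fluoro member being the lower.

With the change of the kind of energy the fluoro member's barrier moves by +14.0 kcal/mol and the methyl member's by +14.7 kcal/mol; with its sign, as the methyl member's barrier less the fluoro member's, the gap reads +1.6 kcal/mol and then +2.3 kcal/mol: a move of 0.7 kcal/mol.

With 3,505 pairs of 3,749 reactions of this class counted, the sizes of the moves have these medians: 15.0 kcal/mol for a barrier, 0.3 kcal/mol for a gap; for eight of ten gaps the move is 0.7 kcal/mol or less; 2,051 of the pairs have a gap that is called in electronic energy: in free energy the order is kept in 1,832 of these, turned round in 1 and too close to call in 218; the count takes in this pair too.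

If a further pair of this class is in question, take the gap in electronic energy as the estimate of the gap in free energy, usually to within 0.7 kcal/mol; the barriers themselves move at least twice as far: 15.0 kcal/mol in the median against 0.3 kcal/mol; how true the harmonic treatment is lies outside these numbers.

This pair's gap moves by 0.7 kcal/mol, within the allowance of 0.7 kcal/mol; the order of the two holds, with the fluoro member the lower in electronic energy as in free energy.

How often such an estimate holds was counted on some computed cases of the class; for further cases it may hold less often.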